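Notes to self on the ring opening `CC1(C)O[O:9][CH:8](C)[NH:4]1>>CC(C)(O[OH:9])/[NH+:4]=[C-:8]/C`. Start with what the drawing shows. The reactant `C[CH:8]1[NH:4]C(C)(C)O[O:9]1` is a five-membered ring that holds a peroxide unit and one nitrogen. C8 sits between the ring nitrogen N4 and the peroxide oxygen O9, and it carries the hydrogen H8 and a methyl group. The other ring carbon carries two methyl groups and is bonded to N4 and to the second peroxide oxygen. Going to the product `C/[C-:8]=[NH+:4]/C(C)(C)O[OH:9]`, C8-O9 breaks, C8-H8 breaks and O9-H8 forms. The ring is therefore opened, a hydroperoxide group is left on the dimethyl carbon, and the drawing puts a positive formal charge on N4 and a negative one on C8. The oxygen-oxygen bond is drawn unchanged. H8, C8 and O9 are the three reacting atoms, so the transition state has a ring of three atoms.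

What would one say from the structures alone? The forecaster reasoned that a hydrogen moving across so tight a three-atom arrangement should be costly. It reasoned further that a product with separated formal charges and no surrounding medium to steady them should lie high, so the barrier was expected to be large. The forecaster pictured the lone pair on N4 pushing toward C8 as the oxygen leaves, so the carbon-oxygen bond should stretch ahead of the hydrogen transfer. The hydrogen would then swing over to an oxygen that the forecaster thought had become basic. From that sequence the forecaster inferred a late transition state, and it pictured a path in two stages through one saddle, ring opening and then hydrogen transfer.

Conventions before any number: what follows is electronic energy at B3LYP-D3(BJ)/def2-SVP in the gas phase wherever nothing else is named, with each barrier counted from the minimum at the reactant end of the path. Also, by bond order is meant the Wiberg bond order in the IAO basis, by charge the IAO charge.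

Now walk the path. The thing to watch at the opening of the ring is the carbon-oxygen distance against the two bonds to H8. The calculation gives this situation: 25% into the stretch of the path in which the bonds change, the electronic energy at B3LYP-D3(BJ)/def2-SVP in the gas phase stands at 33.5 kcal/mol above the minimum at the reactant end of the path; O9-H8 is 2.18 Å long (bond order 0.01), C8-H8 is 1.10 Å long (0.92), C8-O9 is 2.06 Å long (0.51).

Next thing to look at is H8 itself, namely where it stands between C8 and O9 further on. There the calculation finds that 75% into that stretch the energy stands at 45.8 kcal/mol; O9-H8 is 1.63 Å long (bond order 0.14), C8-H8 is 1.15 Å long (0.78), C8-O9 is 2.51 Å long (0.19).

Where is the top? According to the calculation, the transition state comes at 82% of the stretch of the path in which the bonds change. The climb comes out as a 46.2 kcal/mol barrier in electronic energy above the minimum at the reactant end of the path at B3LYP-D3(BJ)/def2-SVP in the gas phase. The single-point check on the same geometry gives a 51.3 kcal/mol barrier in electronic energy above the minimum at the reactant end of the path at ωB97M-V/def2-TZVP//B3LYP-D3(BJ)/def2-SVP in the gas phase. On the height: the blind forecast of 48.0 kcal/mol for the barrier in electronic energy above the minimum at the reactant end of the path at B3LYP-D3(BJ)/def2-SVP in the gas phase came out 1.8 kcal/mol too high, which counts as a hit.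

Do the bonds change as a group or in sequence? For the two bonds to hydrogen, along the path O9-H8 and C8-H8 change together. The midpoints make this concrete: C8-O9 is half changed at 27% of the stretch of the path in which the bonds change, whereas C8-H8 is half changed at 84% of that stretch. On the sequence: the blind forecast that C8-O9 would change before C8-H8 along the path holds: along the path C8-H8 lags behind C8-O9.

On the position of the saddle: the forecast that the transition state would be late does not hold: judged by how far the bond changes have come, the transition state is central.

On the shape of the path: the forecast that the path would run in two stages does not hold: the path has a single stage.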